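Two bonds have to be broken in `C[C@@H:6]1[CH:3]=[C:2](c2cccc(F)c2)[CH2:7][N:8]=[N:9]1>>C/[CH:6]=[CH:3]/[C:2](c1cccc(F)c1)=[CH2:7].[N:8]#[N:9]`: C6-N9 and C7-N8. The step drawn here, read from left to right, is a retro-Diels-Alder loss of dinitrogen from a 3,6-dihydropyridazine to a diene. The reactant `C[C@@H:6]1[CH:3]=[C:2](c2cccc(F)c2)[CH2:7][N:8]=[N:9]1` is a six-membered ring of four carbon atoms and two adjacent nitrogen atoms. Within that ring, N8 and N9 share one double bond and C3 and C2 share the other, while the saturated carbons C6 and C7 each hold one nitrogen. C6 carries a methyl group and one hydrogen and is drawn with a defined configuration. C7 is a methylene carbon. C3 bears one hydrogen, and C2 bears a meta-fluorophenyl group. Two molecules stand on the product side. Dinitrogen `[N:8]#[N:9]` contains N8 and N9, and N8-N9 is a triple bond there. The diene `[CH2:7]=[C:2](/[CH:3]=[CH:6]/C)c1cccc(F)c1` is an open chain running C7, C2, C3, C6, with the methyl group at the C6 end. No new bond joins atoms that were apart in the reactant. C2-C7 rises to a double bond, C6-C3 rises to a double bond, and C3-C2 drops to a single bond. The C6-C3 double bond is drawn trans, with the methyl group and C2 on opposite sides. The comparison is of electronic energies in the gas phase; only the level of the energy changes: the geometries are those of B3LYP-D3(BJ)/def2-SVP; by reaction energy is meant the difference between the separate, relaxed molecules of the two sides. This step's reaction energy reads -30.3 kcal/mol at B3LYP-D3(BJ)/def2-SVP and -35.4 kcal/mol at ωB97M-V/def2-TZVP, a shift of -5.1 kcal/mol. Among the 345 steps counted for this class, the same change of level shifts the reaction energy by -5.0 kcal/mol in the median, by -6.5 kcal/mol to -3.4 kcal/mol in eight of ten; this step is among those counted and lies inside that span. As to a further step of the class, take 5.0 kcal/mol off the value at B3LYP-D3(BJ)/def2-SVP, and the result estimates its reaction energy at ωB97M-V/def2-TZVP; the margin is 1.6 kcal/mol, that span's farthest reach from its median; that margin is on the change of level alone. Applied to this step, the rule turns -30.3 kcal/mol into -35.3 kcal/mol (less 5.0 kcal/mol), where ωB97M-V/def2-TZVP gives -35.4 kcal/mol; 0.1 kcal/mol apart, inside the margin.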